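Start from the drawing, `CO/C(C)=C(\[NH+:4]1CCCC1)[O-:5].[OH2:2]>>CO/C(C)=C(\[N:4]1CCCC1)[OH:5].[OH2:2]`. In the left-hand molecule N4 sits in a five-membered ring, carries H4 and has a formal plus charge. O5 has a formal minus charge and stands on the same carbon as N4. That carbon is double-bonded to the carbon holding the methoxy and methyl groups, and this part of the molecule reads the same on both sides of the arrow. Partner A is `CO/C(C)=C(/[O-:5])[NH+:4]1CCCC1`, which bears H4, N4 and O5, and partner B is `[OH2:2]`, which bears O2 and H2.

As drawn, from left to right, this step is a proton transfer step of an addition of a nitrogen nucleophile to a heterocumulene (the proton moves in the zwitterion over one relay molecule).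

Comparing the two sides: H4-N4 breaks and O2-H2 breaks, while H4-O2 forms and O5-H2 forms. Two hydrogens have to move, H4 from N4 to O2 and H2 from O2 to O5. On the right N4 is neutral, O5 carries the former H2, and the formal charges are gone. The molecule of water comes out as water again, with H4 in the place of H2.

What is open? Does one hydrogen sit closer to its new oxygen at the saddle point? Do the two bonds around H4 change as far as the two around H2? Start with the geometry: the saddle point has H4-O2 at 1.45 Å and O5-H2 at 1.08 Å and H4-N4 at 1.13 Å and O2-H2 at 1.41 Å at the transition state.

By bond order is meant the Wiberg bond order in the IAO basis, by charge the IAO charge, at B3LYP-D3(BJ)/ma-def2-SVP (with p functions on hydrogen).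

So how far has each bond come? On the H2 side, O5-H2 stands at 69% of its change in bond order at the transition state, and O2-H2 stands at 66% of its change in bond order. On the H4 side, H4-O2 stands at 29% of its change in bond order, and H4-N4 stands at 28% of its change in bond order. Setting the two sides against each other, at the transition state, O5-H2 is further along than H4-O2, and at the transition state, O2-H2 is further along than H4-N4.

Where between reactant and product does this point lie? On average the four forming and breaking bonds stand at 48% of their change in bond order at the transition state, and the saddle point is central.

Which partner gives electrons? In the calculation, partner A has given up 0.22 e of charge at the transition state, and partner B has taken up 0.22 e of charge at the transition state. Atom by atom, the path has O5 with a charge of -0.68 e at the reactant end of the path and O5 with a charge of -0.57 e at the transition state. On partner B it has O2 with a charge of -0.77 e at the reactant end of the path and O2 with a charge of -0.88 e at the transition state.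

Now the energies. Energies are given in electronic energy at ωB97M-V/def2-TZVP//B3LYP-D3(BJ)/ma-def2-SVP (with p functions on hydrogen) in a conductor-like polarizable continuum model of water and a barrier is counted from the complex of the two partners, unless something else is named; the geometries were optimised in that medium too.

How high is the climb? It comes out as a 7.4 kcal/mol barrier in electronic energy above the complex of the two partners at ωB97M-V/def2-TZVP//B3LYP-D3(BJ)/ma-def2-SVP (with p functions on hydrogen) in a conductor-like polarizable continuum model of water.

What does it cost to bend each partner into shape? Computed for the geometry of the saddle point, the electronic distortion energy of partner B at B3LYP-D3(BJ)/ma-def2-SVP (with p functions on hydrogen) in a conductor-like polarizable continuum model of water, 49.8 kcal/mol, is larger than that of partner A, 12.0 kcal/mol. The 12.0 kcal/mol of electronic energy to distort partner A, the 49.8 kcal/mol of electronic energy to distort partner B and the electronic interaction energy of -59.8 kcal/mol between them add up to the barrier of 2.0 kcal/mol in electronic energy above the separated molecules at B3LYP-D3(BJ)/ma-def2-SVP (with p functions on hydrogen) in a conductor-like polarizable continuum model of water.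

Where does the step end? Here the calculation gives a reaction energy of -2.8 kcal/mol in electronic energy between the minima at the two ends of the path at ωB97M-V/def2-TZVP//B3LYP-D3(BJ)/ma-def2-SVP (with p functions on hydrogen) in a conductor-like polarizable continuum model of water.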